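`CC[N+:6](=[CH2:5])[O-:7].COC(=O)C[C:3]#[CH:9]>>CC[N:6]1[CH2:5][C:3](CC(=O)OC)=[CH:9][O:7]1`

`c1ccc([N+:6](=[CH2:5])[O-:7])cc1.COC(=O)C[C:3]#[CH:9]>>COC(=O)C[C:3]1=[CH:9][O:7][N:6](c2ccccc2)[CH2:5]1`

As drawn, from left to right, either reaction is a 1,3-dipolar cycloaddition of a nitrone to an alkyne.

The one change between the two structures lies on N6: the ethyl member carries an ethyl group there, and the phenyl member carries a phenyl ring, bonded through one of its carbons. Everything else in the two drawings is identical. Each nitrone is built from C5, N6 and O7: the methylene carbon C5 is double-bonded to N6, which bears a formal positive charge, and N6 is singly bonded to O7, which bears a formal negative charge. The partner in both members is a terminal alkyne with a triple bond between C3 and C9. C9 bears a hydrogen, and C3 bears a methylene group linked to a methyl ester group. Two new bonds form, C5-C3 and O7-C9, so the methylene end of the nitrone joins the substituted alkyne carbon and the oxygen joins the terminal one. In the same step C5-N6 drops to a single bond and C3-C9 drops to a double bond; no bond is drawn as breaking. The varied group stands on N6, an atom that gains no new bond itself but is directly bonded to C5 and O7, each of which gains one. Each product is a neutral five-membered ring running through N6, C5, C3, C9 and O7 and closing back on N6, with the ester-bearing methylene group on C3 and the varied group on N6.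

The geometries come from B3LYP-D3(BJ)/def2-SVP for both levels; a barrier means, for both members, the height above the separated molecules; all barriers here are electronic energies in the gas phase; gaps of 1.0 kcal/mol or less are left uncalled.

At B3LYP-D3(BJ)/def2-SVP the calculation gives 5.9 kcal/mol for the ethyl member and 2.4 kcal/mol for the phenyl member: the two lie 3.5 kcal/mol apart, and the phenyl member has the lower barrier.

At B3LYP-D3(BJ)/def2-TZVP, the ethyl member has a barrier of 11.4 kcal/mol and the phenyl member one of 7.6 kcal/mol: the phenyl member has the lower barrier, by 3.8 kcal/mol.

The ethyl member's barrier moves by +5.5 kcal/mol from B3LYP-D3(BJ)/def2-SVP to B3LYP-D3(BJ)/def2-TZVP, the phenyl member's by +5.2 kcal/mol: the gap (the phenyl member's barrier less the ethyl member's) goes from -3.5 kcal/mol to -3.8 kcal/mol and so moves by 0.3 kcal/mol.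

Across 438 counted pairs of 420 reactions in this class, the sizes of the moves have these medians: 4.9 kcal/mol for a barrier, 0.4 kcal/mol for a gap; for eight of ten gaps the move is 0.8 kcal/mol or less; 285 of the pairs have a gap that is called at B3LYP-D3(BJ)/def2-SVP: at B3LYP-D3(BJ)/def2-TZVP the order is kept in 253 of these, turned round in none and too close to call in 32; this pair is among those counted.

Where a further pair of the class comes in, the gap at B3LYP-D3(BJ)/def2-SVP carries over to B3LYP-D3(BJ)/def2-TZVP as it is, within 0.8 kcal/mol in eight cases of ten; a single barrier is another matter: its median move, 4.9 kcal/mol, is at least twice the gap's, 0.4 kcal/mol; these numbers are on the change of level alone, not on how true either level is.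

Here the gap moves by 0.3 kcal/mol, which is within the allowance of 0.8 kcal/mol; the order of the two holds, with the phenyl member the lower at B3LYP-D3(BJ)/def2-SVP as at B3LYP-D3(BJ)/def2-TZVP.

How often such an estimate holds was counted on some computed cases of the class; for further cases it may hold less often.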